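`[H]/[N:8]=[NH+:3]/[CH-:9]C.[H][H]`

Two bonds have to be made here, C9-Ha and N8-Hb, and one has to be given up, Hb-Ha. The molecule that takes up the two hydrogens is `[H]/[N:8]=[NH+:3]/[CH-:9]C`, and its partner is `[H][H]`. The whole change is written `[H]/[N:8]=[NH+:3]/[CH-:9]C.[H][H]>>C[CH2:9][NH:3][NH2:8]`.

What do the drawn structures say about the atoms involved? C9 bears a formal negative charge, a methyl group and one hydrogen. N3, its neighbour, bears the formal positive charge and is drawn with a double bond to N8. N8 stands at the end of the chain with one hydrogen of its own. In the product `C[CH2:9][NH:3][NH2:8]` all charges are gone, every bond in the chain is drawn single, and C9 and N8 each hold one additional hydrogen.

How are the reacting atoms arranged when the hydrogens are handed over? C9, N3 and N8 make a chain of three atoms. Ha goes to one end of it and Hb to the other. With Hb and Ha still joined, the reacting atoms at the transition state form a ring of five atoms.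

Three questions stay open. Where on the path does the transition state lie? Does the path run through in one go or with a pause? And how far has the Hb-Ha bond come at the top, set against the N8-Hb bond?

Some conventions come in ahead of the numbers: what follows is electronic energy at B3LYP-D3(BJ)/def2-SVP in the gas phase wherever nothing else is named, with each barrier counted from the complex of the two partners. For the bonds, the bond orders are of Wiberg's kind, in the IAO basis.

Where do the atoms stand at the reactant end of the path? The things to look at are the two gaps between the hydrogen molecule and the chain ends, and the bond inside the hydrogen molecule. In the calculation, 2% into the stretch of the path in which the bonds change, the electronic energy at B3LYP-D3(BJ)/def2-SVP in the gas phase stands at 4.6 kcal/mol above the complex of the two partners; C9-Ha is 2.37 Å long (bond order 0.05), N8-Hb is 1.96 Å long (0.09), Hb-Ha is 0.81 Å long (0.90).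

Where is the top, then? The computed path shows that the transition state comes at 56% of the stretch of the path in which the bonds change. Moreover, judged by how far the bond changes have come, the transition state is central.

How high is it? The saddle point stands for a barrier in electronic energy above the complex of the two partners at B3LYP-D3(BJ)/def2-SVP in the gas phase that comes to 16.3 kcal/mol. A single-point energy on the same geometry yields a barrier in electronic energy above the complex of the two partners at ωB97M-V/def2-TZVP//B3LYP-D3(BJ)/def2-SVP in the gas phase that comes to 17.7 kcal/mol.

Is there a pause anywhere along the way? According to the calculation, the path has a single stage.

How do the bond being given up and the new bond at nitrogen compare at the top? By the computed bond orders, at the transition state, Hb-Ha and N8-Hb are about equally far along.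

Where does each of the three bonds pass the midpoint of its own change? For the bond within the hydrogen molecule, Hb-Ha reaches half of its change at 59% of the stretch of the path in which the bonds change. On the nitrogen side, N8-Hb reaches half of its change at 61% of that stretch. On the carbon side, C9-Ha reaches half of its change at 66% of that stretch.

What does the molecule look like beyond the top? The same three distances are the ones to watch again, now on the product side of the saddle point, along with the energy measured against the starting complex. There, 79% into the stretch of the path in which the bonds change, the electronic energy at B3LYP-D3(BJ)/def2-SVP in the gas phase stands at 1.8 kcal/mol above the complex of the two partners; C9-Ha is 1.52 Å long (bond order 0.67), N8-Hb is 1.18 Å long (0.76), Hb-Ha is 1.31 Å long (0.17).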